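Step as drawn, labels on: `CC(C)/[CH:3]=[S+:4]/[O-:1].C[C:5](c1ncco1)=[CH2:9]>>CC(C)[C@H:3]1[S:4][O:1][C@:5](C)(c2ncco2)[CH2:9]1`. On the first partner, C3 carries an isopropyl group and one hydrogen and is double-bonded to S4. S4 bears a formal plus charge and carries O1, which bears a formal minus charge. So C3, S4 and O1 make a three-atom chain, with the two charges sitting on S4 and O1. On the second partner the double bond runs from C5 to C9. C9 is a bare methylene end with two hydrogens. C5 carries a methyl group and the oxazole ring, attached through the ring carbon that stands between the ring oxygen and the ring nitrogen. No labelled atom lies in the oxazole ring, and it is drawn the same on both sides of the arrow.

Now the connections. The product joins C3 to C9 and O1 to C5, so the oxygen end of the chain sits on the carbon with the methyl group and the oxazole ring, and the carbon end sits on the methylene. Walking round the product gives C3, S4, O1, C5, C9 and back to C3: a five-membered ring with sulfur and oxygen as neighbours. C3-C9 forms and O1-C5 forms in the same step. C3-S4 drops to a single bond, and C9-C5 drops to a single bond. C5 ends up with four neighbours other than hydrogen: O1, C9, the methyl group and the oxazole ring. The product as drawn has no formal charges, and C3 and C5 are both stereocentres. At the transition state the reacting atoms form a ring of five atoms, and the arrangement is endo. Endo and exo go by the alkene's methyl group here, and not by its aryl group.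

How high is the barrier for this step? Each number in a solvent rests on single points at the gas-phase geometries, in electronic energy at B3LYP-D3(BJ)/def2-SVP, and is set against the gas phase; the barrier is counted from the complex of the two partners; up to 0.5 kcal/mol counts as about the same. The calculation finds a barrier of 13.1 kcal/mol in the gas phase. The conductor-like model lowers the barrier by 0.7 kcal/mol in acetonitrile and lowers it by 0.4 kcal/mol in toluene: the second counts as about the same as in the gas phase. SMD lowers the barrier by 1.1 kcal/mol in acetonitrile and lowers it by 0.5 kcal/mol in toluene: the second counts as about the same as in the gas phase. The conductor-like model and SMD lie within 0.5 kcal/mol of each other in the barrier, for each solvent. The charges are IAO charges. The labelled atoms are C3, S4 and O1 of the chain and C5 and C9 of the double bond: C3-C9 and O1-C5 are the new bonds, C3-S4 and C9-C5 each drop to a single bond, and S4-O1 is drawn single on both sides. Signs aside, the labelled atoms bear 0.32 e less charge at the transition state than at the reactant end of the path. Of every 100 steps computed alike whose labelled atoms bear over 0.10 e less charge, signs aside, at the transition state, acetonitrile in the conductor-like model lowers the barrier in 31, leaves it about the same in 36 and raises it in 33: this step is one of the 31 with the lower barrier; in SMD acetonitrile lowers this step's barrier. This step's gas-phase barrier is better taken from ωB97M-V/def2-TZVP, which on the same geometries gives 21.0 kcal/mol.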